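A silyl group sits on one carbon of a two-carbon chain and a fluorine on the other, as the reaction drawn from left to right makes plain: `[SiH3:1][CH2:3][CH2:4][F:5]>>[SiH3:1][F:5].[CH2:3]=[CH2:4]`.

The step drawn here, read from left to right, is a four-centre beta-elimination of a 2-substituted ethylsilane.

What is the reactant? `[F:5][CH2:4][CH2:3][SiH3:1]` is one uncharged molecule with four heavy atoms in an unbranched chain: Si1, C3, C4 and F5, in that order. A single bond joins each neighbouring pair.

What sits at the reacting atoms? Si1 bears three hydrogens and C3. C3 stands between Si1 and C4 and bears two hydrogens. C4 stands between C3 and F5 and also bears two hydrogens. F5 is bonded to C4 and to nothing else. Beyond silicon and fluorine, the chain carries hydrogen at every remaining position, with no further substituent on either carbon.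

How far apart are the atoms that must meet? Si1 and F5 share no bond in the reactant; C3 and C4 lie between them along the chain.

Which bonds are lost? Si1-C3 breaks, and C4-F5 breaks. These are two bonds, one at each end of the carbon pair. No bond to hydrogen changes.

What is new in the products? Si1-F5 forms, and `F[SiH3]` results: silicon now bears fluorine and its three hydrogens. C3-C4 rises to a double bond, and `C=C` results: each carbon now bears two hydrogens and its partner carbon. Both products are uncharged, and the one molecule has become two.

Gas phase, electronic energies, barriers from the reactant at its lowest located minimum; the geometries come from B3LYP-D3(BJ)/def2-SVP.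

At B3LYP/def2-SVP this step's barrier is 36.5 kcal/mol, at B3LYP-D3(BJ)/def2-SVP 36.2 kcal/mol: a move by -0.3 kcal/mol.

Over 51 steps of the class, computed alike, that change has a median of -0.3 kcal/mol; its middle eight tenths run from -1.7 kcal/mol to +0.1 kcal/mol: this step lies inside that span.

Between B3LYP/def2-SVP and B3LYP-D3(BJ)/def2-SVP the class's median move is small, -0.3 kcal/mol: on a next step of this class computed alike it is the allowance that counts: 1.4 kcal/mol around the barrier at B3LYP/def2-SVP with the median added, as in eight of ten or more of these steps.

For this step the sum is 36.2 kcal/mol and the barrier at B3LYP-D3(BJ)/def2-SVP 36.2 kcal/mol: 0.0 kcal/mol apart, within the allowance; without the median added the miss is 0.3 kcal/mol; this step is one of the 51 steps counted.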